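In `N/[N:1]=[CH:4]/[CH:5]=O>>N[NH:1][CH:4]=[C:5]=O`, what has to change, and what barrier does the calculation give for it?

Start with the bonds that have to be made and broken: N1-H5 has to form and C5-H5 has to break. By its class are meant the steps of two public data sets, computed anew, that share its pattern of bonds formed, broken and changed in order between the same elements. Now read the reactant atom by atom. It is a hydrazone of glyoxal: a chain of two nitrogens and then two carbons, ending in an aldehyde group. The terminal nitrogen carries no label; it is an amino group, joined to N1 by a single bond. N1 bears no hydrogen as drawn: it has the amino group on one side and a double bond to C4 on the other. C4 bears one hydrogen of its own and is joined to C5 by a single bond. C5 is the aldehyde carbon, with a double bond to oxygen and the hydrogen H5. The hydrogen that moves therefore starts on C5 and ends on N1, with C4 between them. The amino group, the hydrogen on C4 and the oxygen stay where they are, and reactant and product are isomers. At the saddle point the reacting atoms form a ring of four atoms: N1, C4, C5 and H5. In the same step C5-C4 rises to a double bond and C4-N1 drops to a single bond. The product is a ketene: C5 now bears no hydrogen and has a double bond to C4 and another to oxygen, while N1 bears the former H5, the amino group and C4, each by a single bond.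

Both barriers are electronic energies in the gas phase, counted from the minimum at the reactant end of the path, on geometries from B3LYP-D3(BJ)/def2-SVP. This step's barrier is 71.3 kcal/mol at B3LYP/def2-SVP and 71.0 kcal/mol at B3LYP-D3(BJ)/def2-SVP: it moves by -0.3 kcal/mol. Among the 90 steps of its class computed alike the median move is 0.0 kcal/mol; between -0.3 kcal/mol and +0.2 kcal/mol lie eight of ten: this step lies at the lower edge of that span. The class's median move, 0.0 kcal/mol, is small: what counts on a next step of this class computed alike is the allowance: the barrier at B3LYP/def2-SVP with the median added came within 0.3 kcal/mol of the barrier at B3LYP-D3(BJ)/def2-SVP in eight of ten or more of these steps. On this step itself 71.3 kcal/mol with the median added gives 71.3 kcal/mol, 0.3 kcal/mol from the 71.0 kcal/mol at B3LYP-D3(BJ)/def2-SVP: within that allowance; taken as it is, the barrier at B3LYP/def2-SVP misses that at B3LYP-D3(BJ)/def2-SVP by 0.3 kcal/mol; this step is itself among the 90 steps counted.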